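`CC(C)/[CH:8]=[S+:6]/[O-:2].C[C:1](C1CC1)=[CH2:4]>>CC(C)[C@@H:8]1[S:6][O:2][CH2:4][C@@:1]1(C)C1CC1`

`CC(C)/[CH:8]=[S+:6]/[O-:2].C[C:1](C(F)F)=[CH2:4]>>CC(C)[C@H:8]1[S:6][O:2][CH2:4][C@:1]1(C)C(F)F`

One class holds both reactions shown: taken from left to right as drawn, either one is a 1,3-dipolar cycloaddition of a sulfine (a thiocarbonyl oxide) to an alkene.

C1 bears a cyclopropyl ring in the cyclopropyl member and a difluoromethyl group in the difluoromethyl member. The left-hand side of each reaction holds two molecules. One is the same sulfine in both members: C8 carries an isopropyl group and is doubly bonded to S6, which has a formal positive charge, while O2 on S6 has a formal negative charge. The other is an alkene, in which C1 carries a methyl group and the varied group and is doubly bonded to the methylene end, C4. The right-hand side holds one molecule, a five-membered ring that runs C8, S6, O2, C4, C1 and back to C8. The bonds C8-C1 and O2-C4 are new on this side. C8-S6 drops to a single bond, and C1-C4 drops to a single bond. The formal charges on S6 and O2 are gone. The varied group sits directly on C1, an atom whose bonds change, on both sides: on an alkene carbon at the left, on a ring carbon bonded to C8 and C4 at the right. In the cyclopropyl member the ring is joined to C1 through one of its three carbons; in the difluoromethyl member C1 is bonded to the carbon that bears the two fluorine atoms.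

One definition serves both members: right-hand side less left-hand side, taken between the separate, relaxed molecules of the two sides; reactants and products keep the structures optimised at B3LYP-D3(BJ)/def2-SVP, at whichever level their energy is computed; only the level changes; the reaction energies stay electronic and in the gas phase; lower means further towards the negative; at 1.0 kcal/mol or less apart, two reaction energies are too close to call. The cyclopropyl member has a reaction energy of -40.1 kcal/mol at B3LYP-D3(BJ)/def2-SVP, the difluoromethyl member one of -43.4 kcal/mol; the difference comes to 3.3 kcal/mol, and the lower value belongs to the difluoromethyl member. At ωB97M-V/def2-TZVP the reaction energy of the cyclopropyl member is -32.1 kcal/mol and that of the difluoromethyl member -33.2 kcal/mol: the difluoromethyl member is lower in reaction energy by 1.1 kcal/mol. The difluoromethyl member's reaction energy less the cyclopropyl member's equals the energy of an exchange on paper, in which the difluoromethyl member's reaction runs forwards and the cyclopropyl member's backwards. On going from B3LYP-D3(BJ)/def2-SVP to ωB97M-V/def2-TZVP the reaction energy of the cyclopropyl member shifts by +8.0 kcal/mol, the one of the difluoromethyl member by +10.2 kcal/mol; with its sign, the difference is -3.3 kcal/mol before and -1.1 kcal/mol after the change, 2.2 kcal/mol apart. For this class the count runs over 480 pairs, which draw on 376 reactions: 0.8 kcal/mol is the median size of a difference's change, 8.2 kcal/mol that of a reaction energy's shift; in eight pairs out of ten the change is 1.7 kcal/mol or less; a lower member can be named at B3LYP-D3(BJ)/def2-SVP in 374 pairs: at ωB97M-V/def2-TZVP the same member is lower in 318, the other in 3, and the call is too close in 53; that count includes this pair. In the case of one more pair from this class, take the difference at ωB97M-V/def2-TZVP to be its value at B3LYP-D3(BJ)/def2-SVP: within 1.7 kcal/mol of that value eight times out of ten; the lower member stays the lower in 318 of 374 pairs that can be ranked; single reaction energies are shifted at least twice as much, 8.2 kcal/mol against 0.8 kcal/mol in the median; the counts compare one setting with the other and give no verdict on either level. This pair's own difference changes by 2.2 kcal/mol between the two settings, outside the rule's 1.7 kcal/mol; the ranking is the same both times: the difluoromethyl member lies lower at B3LYP-D3(BJ)/def2-SVP and at ωB97M-V/def2-TZVP.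

How often such an estimate holds was counted on some computed cases of the class; for further cases it may hold less often.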